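`O=C1CC[N+:6](=[CH2:5])[N-:7]1.CC[C:8]#[CH:1]>>CC[C:8]1=[CH:1][CH2:5][N:6]2CCC(=O)[N:7]21`

`O=C1CC[N+:6](=[CH2:5])[N-:7]1.COC[C:8]#[CH:1]>>COC[C:8]1=[CH:1][CH2:5][N:6]2CCC(=O)[N:7]21`

As drawn, from left to right, either reaction is a 1,3-dipolar cycloaddition of an azomethine imine to an alkyne.

Same in both the ethyl member and the methoxymethyl member: the azomethine imine. It is a five-membered ring of three carbons and two nitrogens, with a carbonyl group on one ring carbon. N6 carries the formal positive charge and a double bond to C5, a methylene carbon outside the ring. N7, its ring neighbour, carries the formal negative charge and is joined to the carbonyl carbon. The partner in each case is a terminal alkyne: C1 is the end carbon with its hydrogen, C8 the inner carbon. Two bonds form, C5-C1 and N7-C8. C5-N6 drops to a single bond, and C1-C8 goes from a triple bond to a double bond. The one change between the members is the group on C8, an atom that gains a bond: ethyl in the ethyl member, methoxymethyl in the methoxymethyl member. Both groups join C8 through a methylene carbon; the next atom out is a methyl carbon in the ethyl group and an oxygen in the methoxymethyl group. Each product has two five-membered rings sharing the nitrogen-nitrogen bond, and the new ring holds a carbon-carbon double bond.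

The two barriers have the same kind of zero: the separated molecules; electronic energy and the gas phase apply to every barrier here; a gap is called only where it is larger than 1.0 kcal/mol; the geometries come from B3LYP-D3(BJ)/def2-SVP for both levels.

At M06-2X/def2-TZVP, the ethyl member has a barrier of 9.9 kcal/mol and the methoxymethyl member one of 8.5 kcal/mol, a gap of 1.4 kcal/mol with the methoxymethyl member as the lower.

At ωB97M-V/def2-TZVP the barrier is 8.9 kcal/mol for the ethyl member and 7.5 kcal/mol for the methoxymethyl member: the two lie 1.4 kcal/mol apart, and the methoxymethyl member has the lower barrier.

From M06-2X/def2-TZVP to ωB97M-V/def2-TZVP the ethyl member's barrier moves by -1.0 kcal/mol and the methoxymethyl member's by -1.0 kcal/mol: taken as the methoxymethyl member's barrier less the ethyl member's, the gap is -1.4 kcal/mol before the change and after, the same to the tenth.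

With 158 pairs of 167 reactions of this class counted, 1.0 kcal/mol is the median size of a barrier's move and 0.2 kcal/mol that of a gap's; eight of ten gaps move by 0.3 kcal/mol or less; among the 119 pairs with a called gap at M06-2X/def2-TZVP the order is the same at ωB97M-V/def2-TZVP for 119, the other way round for none and too close to call for none; this pair is one of those counted.

As for a further pair of this class, the gap at ωB97M-V/def2-TZVP is estimated as the gap at M06-2X/def2-TZVP, plus or minus 0.3 kcal/mol in eight cases of ten; a barrier by itself moves by 1.0 kcal/mol in the median, at least twice as far as a gap (0.2 kcal/mol); none of these numbers says how accurate either level is.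

This pair's own move of the gap, 0.0 kcal/mol, lies within the 0.3 kcal/mol that covers eight cases of ten; the order of the two holds, with the methoxymethyl member the lower at M06-2X/def2-TZVP as at ωB97M-V/def2-TZVP.

How often such an estimate holds was counted on some computed cases of the class; for further cases it may hold less often.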